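Exam question: follow the reaction `C/C(Br)=[C:8]1/[CH2:4][C:2](=O)[O:3]1>>CC(Br)=[C:8]=[CH2:4].O=[C:2]=[O:3]` along its path, from the reactant end onward, and state where its transition state lies, how high its barrier stands and in what order its bonds change.

Answer: at the reactant end of the path stands `C/C(Br)=[C:8]1/[CH2:4][C:2](=O)[O:3]1`. This molecule holds a four-membered ring. C2 carries the carbonyl oxygen outside the ring and is bonded to O3 and to C4. C8 is bonded to O3 and to C4, and its double bond leads out of the ring to the carbon that bears the methyl group and the bromine. The right side of the arrow holds two molecules. In `[CH2:4]=[C:8]=C(C)Br`, C8 stands between two double bonds, one to C4 and one to the carbon with the bromine. In `O=[C:2]=[O:3]`, C2 is doubly bonded to O3 and to the former carbonyl oxygen. Reading the two sides against each other, two bonds break, C4-C2 and O3-C8. Of the two ring bonds that stay, C4-C8 rises to a double bond and C2-O3 rises to a double bond. The step drawn here, read from left to right, is a loss of carbon dioxide from a 4-alkylidene beta-lactone to an allene.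

The breaking bonds can be followed by their lengths and their orders, and by bond order is meant the Wiberg bond order in the IAO basis. The path can be followed by its energy, and barriers are counted from the minimum at the reactant end of the path; unless something else is named they are given in electronic energy, in the gas phase, at B3LYP-D3(BJ)/def2-SVP.

The bonds to watch on the climb are C4-C2 and O3-C8: at 23% of the stretch of the path in which the bonds change the electronic energy at B3LYP-D3(BJ)/def2-SVP in the gas phase is 26.3 kcal/mol above the minimum at the reactant end of the path, with C4-C2 at 1.56 Å (bond order 0.89), O3-C8 at 1.82 Å (0.70).

Where does the transition state lie? The transition state comes at 58% of the stretch of the path in which the bonds change. How high does it stand? The calculation gives a barrier in electronic energy above the minimum at the reactant end of the path at B3LYP-D3(BJ)/def2-SVP in the gas phase that comes to 47.8 kcal/mol. Beside it stands a barrier in electronic energy above the minimum at the reactant end of the path at ωB97M-V/def2-TZVP//B3LYP-D3(BJ)/def2-SVP in the gas phase that comes to 52.4 kcal/mol.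

Do C4-C2 and O3-C8 break together, or one after the other? Along the path O3-C8 changes before C4-C2. At which point of the path does each of them reach the midpoint of its change? O3-C8 reaches half of its change at 41% of the stretch of the path in which the bonds change, and C4-C2 reaches half of its change at 62% of that stretch. Along the path the bonds change in one stage. How far have the two bonds come at the transition state? The two breaking bonds have made 62% of their change in bond order at the transition state, on average: by that measure (under 40% early, over 60% late) it is late; where it lies on the way, in per cent of the stretch, is another measure.

Beyond the transition state, C4-C2 and O3-C8 are again the bonds to look at: at 95% of the stretch of the path in which the bonds change the electronic energy at B3LYP-D3(BJ)/def2-SVP in the gas phase is 25.9 kcal/mol above the minimum at the reactant end of the path, with C4-C2 at 2.20 Å (bond order 0.11), O3-C8 at 2.36 Å (0.02). The point at 95% of that stretch is not the path's end: its energy stands 28.9 kcal/mol above the minimum at the product end of the path. The step has a reaction energy in electronic energy between the minima at the two ends of the path at B3LYP-D3(BJ)/def2-SVP in the gas phase that comes to -3.0 kcal/mol.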